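In the azide `C[Si](C)(C)C[N:3]=[N+:7]=[N-:6]`, N3 carries a methylene group that leads to a trimethylsilyl group, while N6 is the free end of the three-nitrogen chain. In the alkyne `C[C:2]#[C:4]Br`, C4 bears bromine and C2 bears a methyl group. Two bonds form, N3-C4 and N6-C2, and the reacting atoms make a ring of five atoms at the transition state. The product `Cc1nnn(C[Si](C)(C)C)c1Br` therefore has the bromine next to the nitrogen that carries the silylmethyl group.

The forecaster reasoned that an addition in which nothing is split off trades pi bonds for sigma bonds and should release much energy. The forecaster thought that the substituents on the ring would change this release only slightly. For the barrier, it reasoned that the silylmethyl group would act as a mild alkyl group. The forecaster argued that bromine would polarise the alkyne and make C4 the natural partner of N3. It thought that the closeness of bromine and the silylmethyl chain would cost part of that advantage. The forecaster concluded that an uncatalysed addition of this kind should be intrinsically slow.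

A word on convention comes before any energy: barriers are counted from the separated molecules; unless something else is named they are given in electronic energy, in the gas phase, at ωB97M-V/def2-TZVP//B3LYP-D3(BJ)/def2-SVP. For the saddle point the calculation finds a barrier of 19.6 kcal/mol in electronic energy above the separated molecules at ωB97M-V/def2-TZVP//B3LYP-D3(BJ)/def2-SVP in the gas phase. The blind forecast of 26.0 kcal/mol for the barrier in electronic energy above the separated molecules at ωB97M-V/def2-TZVP//B3LYP-D3(BJ)/def2-SVP in the gas phase was 6.4 kcal/mol too high. On the energy of the whole step, the blind forecast of -57.0 kcal/mol for the reaction energy in electronic energy between the separate, relaxed molecules of the two sides at ωB97M-V/def2-TZVP//B3LYP-D3(BJ)/def2-SVP in the gas phase was 22.6 kcal/mol too high; the computed value is a -79.6 kcal/mol reaction energy in electronic energy between the separate, relaxed molecules of the two sides at ωB97M-V/def2-TZVP//B3LYP-D3(BJ)/def2-SVP in the gas phase.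

The same saddle point can be quoted in other kinds of energy. As for the vibrational ground level, going from electronic energy to electronic energy with zero-point energy at B3LYP-D3(BJ)/def2-SVP in the gas phase moves the barrier, counted from the separated molecules, by 0.7 kcal/mol, which counts as about the same. The enthalpy of activation is the difference in heat content between the transition state and the reactants, thermal terms included. Here going from electronic energy to enthalpy at B3LYP-D3(BJ)/def2-SVP in the gas phase moves the barrier, counted from the separated molecules, by 0.4 kcal/mol, which counts as about the same. The free energy is another matter: going from electronic energy to free energy (harmonic, 1 atm) at B3LYP-D3(BJ)/def2-SVP in the gas phase raises the barrier, counted from the separated molecules, by 12.4 kcal/mol. With the low modes treated after Grimme, the result is a barrier of 32.8 kcal/mol in free energy (low modes after Grimme, 1 atm) above the separated molecules at ωB97M-V/def2-TZVP//B3LYP-D3(BJ)/def2-SVP in the gas phase. Changing the standard state as well leaves a barrier of 30.9 kcal/mol in free energy (low modes after Grimme, 1 M) above the separated molecules at ωB97M-V/def2-TZVP//B3LYP-D3(BJ)/def2-SVP in the gas phase.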